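`COC(=O)[C:3](S(C)(=O)=O)=[N+:1]=[N-:6].FC(F)(F)C[C:8]#[CH:7]>>COC(=O)[C@:3]1(S(C)(=O)=O)[N:1]=[N:6][CH:7]=[C:8]1CC(F)(F)F`

`COC(=O)[C:3](S(C)(=O)=O)=[N+:1]=[N-:6].c1coc(C[C:8]#[CH:7])n1>>COC(=O)[C@@:3]1(S(C)(=O)=O)[N:1]=[N:6][CH:7]=[C:8]1Cc1ncco1`

Taken from left to right as drawn, each of the two reactions is a 1,3-dipolar cycloaddition of a diazo compound to an alkyne.

One group separates the trifluoromethyl member from the oxazol-2-yl member: the alkyne of the trifluoromethyl member carries a trifluoromethyl group on its methylene carbon, and the alkyne of the oxazol-2-yl member carries an oxazol-2-yl group there, joined through the ring carbon that lies between the ring oxygen and the ring nitrogen. On the left-hand side of each reaction stand two molecules. One is the same diazo compound in both: C3 carries a methyl ester and a methylsulfonyl group and is double-bonded to N1, which is double-bonded to N6, with a formal plus charge on N1 and a formal minus charge on N6. The other is the terminal alkyne, with hydrogen on C7 and the methylene on C8. On the right-hand side stands one neutral molecule, built around a five-membered ring of C3, N1, N6, C7 and C8. Two bonds are new there: C3-C8 and N6-C7. C3-N1 drops to a single bond, and the triple bond C8-C7 is a double bond in the ring. No bond is broken outright, and the two formal charges are gone. The changed group stands on the methylene attached to C8, so it is one carbon away from an atom whose bonds change. On the right-hand side it holds that same place, outside the ring, with the methylene between it and the ring atom C8.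

Structures are not part of the comparison: reactants and products are those optimised at B3LYP-D3(BJ)/def2-SVP for both levels; neither the kind of energy nor the medium changes: each number is an electronic reaction energy in the gas phase; lower means further towards the negative; at 1.0 kcal/mol or less apart, two reaction energies are too close to call; right-hand side less left-hand side, taken between the separate, relaxed molecules of the two sides: that is either member's reaction energy.

For the reaction energy at B3LYP-D3(BJ)/def2-SVP the calculation returns -53.5 kcal/mol for the trifluoromethyl member and -54.1 kcal/mol for the oxazol-2-yl member: too close to call, the difference being 0.6 kcal/mol.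

Taken at B3LYP-D3(BJ)/def2-TZVP, the reaction energy is -42.0 kcal/mol in the trifluoromethyl member's case and -43.1 kcal/mol in the oxazol-2-yl member's; the oxazol-2-yl member's reaction energy is the lower of the two, by 1.1 kcal/mol.

The difference, the oxazol-2-yl member's reaction energy less the trifluoromethyl member's, is what a formal exchange would cost or give: the oxazol-2-yl member's reaction forwards together with the trifluoromethyl member's backwards.

Putting B3LYP-D3(BJ)/def2-TZVP in place of B3LYP-D3(BJ)/def2-SVP shifts the trifluoromethyl member's reaction energy by +11.5 kcal/mol and the oxazol-2-yl member's by +11.0 kcal/mol: the difference goes from -0.6 kcal/mol to -1.1 kcal/mol, a change of 0.5 kcal/mol.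

The count for this class covers 329 pairs built from 315 reactions: 0.6 kcal/mol is the median size of a difference's change, 5.2 kcal/mol that of a reaction energy's shift; in eight pairs out of ten the change is 1.2 kcal/mol or less; a lower member can be named at B3LYP-D3(BJ)/def2-SVP in 261 pairs: at B3LYP-D3(BJ)/def2-TZVP the same member is lower in 228, the other in 3, and the call is too close in 30; this pair is one of the pairs counted for the class.

In the case of one more pair from this class, the difference at B3LYP-D3(BJ)/def2-SVP is kept as the estimate at B3LYP-D3(BJ)/def2-TZVP, with 1.2 kcal/mol either way covering eight cases out of ten; the lower member stays the lower in 228 of 261 pairs that can be ranked; one reaction energy alone shifts by 5.2 kcal/mol in the median, at least double the 0.6 kcal/mol of a difference; the accuracy of either level is not what these counts test.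

In this pair the difference changes by 0.5 kcal/mol, within the rule's 1.2 kcal/mol; the call is too close at B3LYP-D3(BJ)/def2-SVP; at B3LYP-D3(BJ)/def2-TZVP the lower reaction energy belongs to the oxazol-2-yl member.

How often such an estimate holds was counted on some computed cases of the class; for further cases it may hold less often.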